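In `C[CH:2]=[C:8]=O.FC(F)(F)C=[C:4]=[O:7]>>C[C@@H:2]1[C:8](=O)[O:7]/[C:4]1=C\C(F)(F)F`, two bonds have to be made, C2-C4 and C8-O7, and none has to be broken outright. C2-C8 drops to a single bond, and C4-O7 drops to a single bond.

As drawn, from left to right, this step is a [2+2] cycloaddition of two ketenes to a 4-alkylidene beta-lactone (the diketene type).

What are the two molecules? One, `C[CH:2]=[C:8]=O`, is methylketene. Its central carbon, C8, is double-bonded to C2 on one side and to an oxygen atom on the other, and C2 carries the methyl group and one hydrogen. The other, `[O:7]=[C:4]=CC(F)(F)F`, is trifluoromethylketene. Its central carbon, C4, is double-bonded to O7 on one side and, on the other, to a carbon that carries the trifluoromethyl group and one hydrogen.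

Which atoms does each new bond join? C2-C4 forms between the methyl-bearing end of methylketene and the central carbon of trifluoromethylketene. C8-O7 forms between the central carbon of methylketene and the oxygen of trifluoromethylketene. Each ketene thus uses one of its two double bonds, and the other one stays as drawn: the bond from C8 to its oxygen, and the bond from C4 to the carbon with the trifluoromethyl group.

What is new in the product, `C[C@@H:2]1[C:8](=O)[O:7]/[C:4]1=C\C(F)(F)F`? It has a four-membered ring of C2, C8, O7 and C4, with O7 as the ring oxygen. C2 is now a stereocentre, C8 is a ring carbonyl carbon, and C4 bears the alkylidene double bond outside the ring.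

Both barriers are electronic energies in the gas phase, counted from the separated molecules, on geometries from B3LYP-D3(BJ)/def2-SVP. This step's barrier is 14.1 kcal/mol at B3LYP-D3(BJ)/def2-SVP and 15.2 kcal/mol at B3LYP-D3(BJ)/def2-TZVP: it moves by +1.1 kcal/mol. Of its class 266 steps are computed alike: for them that move has a median of +2.5 kcal/mol, and eight of ten lie between +1.2 kcal/mol and +3.4 kcal/mol: this step lies under the lower end of that span. Add the class's median to a barrier at B3LYP-D3(BJ)/def2-SVP: in eight of ten or more of these steps the sum lay within 1.3 kcal/mol of the barrier at B3LYP-D3(BJ)/def2-TZVP; on a next step of the class allow for as much. Tried on this step: 16.6 kcal/mol expected, 15.2 kcal/mol found at B3LYP-D3(BJ)/def2-TZVP: off by 1.4 kcal/mol, outside the allowance.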